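The bonds to be made and broken can be read straight off the drawing: `CC[S:5](=O)CC.C1CC1[C:6](=[O:4])[O:8][OH:7]>>CC[S:5](=O)(CC)=[O:7].C1CC1[C:6]([OH:4])=[O:8]`. S5-O7 forms and H7-O4 forms, while O7-H7 breaks and O7-O8 breaks. On the left, S5 carries two ethyl groups and one oxygen; on the right, O7 stands on S5 as its second oxygen. On the peracid side, C6 sits on a three-membered carbon ring and holds both O4 and O8. C6-O4 drops to a single bond and O8-C6 rises to a double bond. O4 ends up carrying the former H7, and O8 stays on C6 as the new carbonyl oxygen.

The step drawn here, read from left to right, is an oxidation of a sulfoxide to a sulfone by a peracid. The barrier is computed for the neutral sulfoxide and the neutral peracid in the gas phase, so it gives no rate, and this step alone does not show how a sulfoxide compares with its sulfide.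

I read a computed barrier the way I read a yield: the number belongs with its conditions. So two plain questions come up here. How high is the barrier for handing O7 over to S5, and how far does that number differ from one level to the next? The saddle point and the minima on both sides were optimised at B3LYP-D3(BJ)/def2-SVP, and each other level below is a single point on those geometries. Energies are given in electronic energy at B3LYP-D3(BJ)/def2-SVP in the gas phase and a barrier is counted from the separated molecules, unless something else is named.

Start with the level that found the geometries. For the barrier, the calculation arrives at a 4.2 kcal/mol barrier above the separated molecules, in electronic energy at B3LYP-D3(BJ)/def2-SVP in the gas phase. What does the whole step release on the way from the peracid and sulfoxide to the acid and sulfone? Here the step comes out with a reaction energy that comes to -54.4 kcal/mol between the separate, relaxed molecules of the two sides, in electronic energy at B3LYP-D3(BJ)/def2-SVP in the gas phase.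

Next comes a single point on those geometries. What do the barrier and the reaction energy look like there? On those geometries, the calculation yields an 8.0 kcal/mol barrier above the separated molecules, in electronic energy at B3LYP/6-31G(d)//B3LYP-D3(BJ)/def2-SVP in the gas phase. In electronic energy in the gas phase, the change from B3LYP-D3(BJ)/def2-SVP to B3LYP/6-31G(d)//B3LYP-D3(BJ)/def2-SVP raises the barrier, counted from the separated molecules, by 3.8 kcal/mol. For the overall step, the same geometries give a reaction energy that comes to -55.4 kcal/mol between the separate, relaxed molecules of the two sides, in electronic energy at B3LYP/6-31G(d)//B3LYP-D3(BJ)/def2-SVP in the gas phase.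

One more name remains, and the same two questions apply to it. The saddle point now stands at a 7.8 kcal/mol barrier above the separated molecules, in electronic energy at PBE0-D3(BJ)/def2-SVP//B3LYP-D3(BJ)/def2-SVP in the gas phase. In electronic energy in the gas phase, the change from B3LYP-D3(BJ)/def2-SVP to PBE0-D3(BJ)/def2-SVP//B3LYP-D3(BJ)/def2-SVP raises the barrier, counted from the separated molecules, by 3.6 kcal/mol. The overall step here carries a reaction energy that comes to -58.5 kcal/mol between the separate, relaxed molecules of the two sides, in electronic energy at PBE0-D3(BJ)/def2-SVP//B3LYP-D3(BJ)/def2-SVP in the gas phase. Outside that comparison, for steps of this kind the more reliable ωB97M-V/def2-TZVP puts the reaction energy about 14 kcal/mol lower than PBE0-D3(BJ)/def2-SVP does, which would make it about -72 kcal/mol for this step.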